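Read the left side of `CO[C@@H:4]1[CH:3]=[CH:2][O:5]1>>CO/[CH:4]=[CH:3]/[CH:2]=[O:5]` for what sits at the reacting atoms: C4 carries a methoxy group and one hydrogen, C3 and C2 carry one hydrogen each, and O5 carries nothing beyond its two ring bonds.

As drawn, from left to right, this step is a four-electron ring opening of a 2H-oxete.

The reactant, `CO[C@@H:4]1[CH:3]=[CH:2][O:5]1`, is a ring of four atoms, running O5, C2, C3, C4 and back to O5. C2 and C3 are the two alkene carbons of the ring, joined by a double bond, and C2 is also bound to O5, which places an enol ether link inside the ring. C4 is the one saturated ring atom. It is bound to two oxygens, O5 in the ring and the methoxy oxygen outside it: this is an acetal carbon, and the drawing gives it a defined configuration as a stereocentre. The methoxy oxygen and its methyl carry no labels, and the bond from that oxygen to C4 stands on both sides of the arrow.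

One bond breaks: O5-C4, and this opens the ring. O5-C2 rises to a double bond. C3-C4 rises to a double bond. C2-C3 drops to a single bond.

The open chain `CO/[CH:4]=[CH:3]/[CH:2]=[O:5]` is new: an aldehyde at C2, with O5 as its carbonyl oxygen, and an alkene whose end C4 keeps the methoxy group, drawn trans, with the methoxy group and the aldehyde carbon on opposite sides of the new double bond. The stereocentre at C4 is gone.

Gas phase, electronic energies, barriers from the reactant at its lowest located minimum; the geometries come from B3LYP-D3(BJ)/def2-SVP. This step's barrier is 10.4 kcal/mol at B3LYP/def2-SVP and 10.3 kcal/mol at B3LYP-D3(BJ)/def2-SVP: it moves by -0.1 kcal/mol. Eight of ten of the 206 steps of its class computed alike show a move between -0.9 kcal/mol and 0.0 kcal/mol, with a median of -0.5 kcal/mol: this step lies inside that span. Between B3LYP/def2-SVP and B3LYP-D3(BJ)/def2-SVP the class's median move is small, -0.5 kcal/mol: on a next step of this class computed alike it is the allowance that counts: 0.5 kcal/mol around the barrier at B3LYP/def2-SVP with the median added, as in eight of ten or more of these steps. Held against this step: the sum, 9.9 kcal/mol, lies 0.4 kcal/mol from the barrier at B3LYP-D3(BJ)/def2-SVP, 10.3 kcal/mol: inside the allowance.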